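On seeing `C[C:5]1=[C:9](c2ccoc2)[CH2:11][CH:7]=[CH:3][CH2:10]1>>C[c:5]1[c:9](-c2ccoc2)[cH:11][cH:7][cH:3][cH:10]1.[H][H]`, the forecaster thought of the two ring hydrogens leaving as one hydrogen molecule. As drawn, from left to right, this step is a loss of dihydrogen from a cyclohexa-1,4-diene to an arene.

The drawing gives the rest. The ring has six carbons. C11 carries H11 and stands next to C9, the carbon with the furyl group. C10 carries H10 and stands next to C5, the carbon with the methyl group. The two drawn double bonds of the starting ring are C9-C5 and C3-C7, and H11 and H10 sit on the two ring carbons outside them. Three bonds change outright: H11-C11 and C10-H10 break, and H11-H10 forms. Nothing else leaves the ring, and the product is a benzene ring with the methyl and furyl groups on neighbouring carbons.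

The forecaster reasoned that six electrons would move in one cycle. The forecaster judged that the methyl and furyl groups would simply ride along. It reasoned that the two hydrogens would have to bend toward each other across the ring. The forecaster argued that both carbon-hydrogen bonds would need to stretch a good deal before the new bond was worth anything. It expected that cost to keep the barrier up even with the benzene ring as the prize. The forecaster pictured a roughly symmetric saddle point with both carbon-hydrogen bonds stretched alike. The distance between the hydrogens should already be short there, yet still longer than in a free hydrogen molecule. The forecaster concluded that the transition state would be central.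

Now for the optimised structures. The starting diene carries H11-C11 at 1.11 Å at the reactant end of the path and C10-H10 at 1.11 Å. Those are the two bonds that break, so the next place to look is the saddle point.

The saddle point has C10-H10 at 1.51 Å at the transition state. The forecast of 1.48 Å for C10-H10 proved 0.03 Å too short, which counts as a hit. H11-C11 at the transition state, 1.50 Å, and C10-H10, 1.51 Å, are about the same. One more bond remains, the new one between the hydrogens. The saddle point places them with H11-H10 at 1.03 Å at the transition state. On that distance, the forecast of 1.00 Å for H11-H10 proved 0.03 Å too short, which counts as a hit. The departing hydrogen molecule has H11-H10 at 0.76 Å at the product end of the path.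

With the three distances in hand, the question for anyone planning this step is the price of getting over that saddle point. Unless the sentence names something else, read every energy as free energy (harmonic, 1 atm) at ωB97M-V/def2-TZVP on geometries from B3LYP-D3(BJ)/def2-SVP in the gas phase and every barrier as measured from the minimum at the reactant end of the path. For the climb, the barrier in free energy (harmonic, 1 atm) above the minimum at the reactant end of the path in the gas phase, always with the saddle point and the minima on both sides as optimised at B3LYP-D3(BJ)/def2-SVP, comes to 41.5 kcal/mol at B3LYP-D3(BJ)/def2-SVP, 46.1 kcal/mol at M06-2X/6-311+G(d,p), 46.9 kcal/mol at ωB97X-D/6-311+G(d,p), 46.8 kcal/mol at ωB97X-D/def2-TZVP and 45.3 kcal/mol at ωB97M-V/def2-TZVP. The blind forecast of 45.0 kcal/mol for the barrier in free energy (harmonic, 1 atm) above the minimum at the reactant end of the path at ωB97M-V/def2-TZVP//B3LYP-D3(BJ)/def2-SVP in the gas phase proved 0.3 kcal/mol too low, which counts as a hit. The other end of the step deserves a look as well, with the benzene ring made and the hydrogen molecule gone. There the calculation arrives at a reaction energy of -8.0 kcal/mol at ωB97M-V/def2-TZVP//B3LYP-D3(BJ)/def2-SVP in the gas phase, in free energy (harmonic, 1 atm), between the minima at the two ends of the path.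

What remains is the look of the saddle point itself. By bond order is meant the Wiberg bond order in the IAO basis, by charge the IAO charge, at B3LYP-D3(BJ)/def2-SVP. The three bonds that break or form come in with an H11-C11 bond order of 0.46 at the transition state, a C10-H10 bond order of 0.46 and an H11-H10 bond order of 0.43. The ring carries a C9-C5 bond order of 1.59 and a C3-C7 bond order of 1.69. On the side of C11 it has a C11-C9 bond order of 1.15 and a C11-C7 bond order of 1.20. On the side of C10 it has a C5-C10 bond order of 1.17 and a C10-C3 bond order of 1.20.

How far have the breaking and forming bonds come? H11-C11 has covered 50% of the way to its product bond order, and C10-H10 has covered 51% of the way to its product bond order. C10-H10 and H11-C11 are about equally far along at the transition state. Along the path C10-H10 and H11-C11 change together, and the calculation puts a synchronicity of 0.94 at the transition state on the pair's step. H11-H10 has covered 42% of the way to its product bond order at the transition state. The three forming and breaking bonds have made 48% of their change in bond order on average. The path runs in one stage. The blind forecast that the transition state would be central holds: this is a central transition state.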